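How high does the energy climb in the step you see here, `CC[C:5]1=[CH:10][CH2:9][S:2](=O)(=O)[CH2:7][CH:4]=[C:3]1C>>CC/[C:5]([CH:10]=[CH2:9])=[C:3](\C)[CH:4]=[CH2:7].O=[S:2]=O`? As drawn, from left to right, this step is a cheletropic loss of sulfur dioxide from a 2,7-dihydrothiepine 1,1-dioxide to a hexa-1,3,5-triene whose middle double bond is cis along the chain. In the triene that forms, the chain runs cis through the middle double bond, so the two other groups on that bond, one of them a methyl group, stand cis to each other; whether the bond is labelled E or Z depends only on the priority ranks of its groups.

Start with the left side. The reactant is a seven-membered ring. Walk round it and you meet S2, C7, C4, C3, C5, C10 and C9, and C9 is joined back to S2. S2 carries two oxygen atoms, C3 a methyl group and C5 an ethyl group, and the ring double bonds are C3-C4 and C5-C10.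

Now compare the right side. What has to break? C9-S2 and C7-S2 break, and the sulfur leaves the ring. What happens to the carbons? C9-C10, C4-C7 and C5-C3 each rise to a double bond, while C10-C5 and C3-C4 each drop to a single bond.

So what do you ask of the saddle point? Do the two carbon-sulfur bonds stretch alike, and where does that point lie between the two ends?

You begin with a C9-S2 distance of 1.85 Å at the reactant end of the path and a C7-S2 distance of 1.85 Å. At the saddle point, C7-S2 at the transition state, 2.30 Å, is shorter than C9-S2, 2.49 Å.

For the next question you need one convention: by bond order is meant the Wiberg bond order in the IAO basis, by charge the IAO charge, at B3LYP-D3(BJ)/def2-SVP. How far has each carbon-sulfur bond come, then? The bond order of C9-S2 at the transition state, 0.20, is smaller than that of C7-S2, 0.30. C9-S2 has covered 72% of the way to its product bond order at the transition state, and C7-S2 has covered 61% of the way to its product bond order. On average the two breaking bonds stand at 66% of their change in bond order, and the transition state is late.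

And the carbon frame? It shows C9-C10 with a bond order of 1.58 at the transition state, C5-C3 with a bond order of 1.45 and C4-C7 with a bond order of 1.49. On the other side of the exchange you have C10-C5 with a bond order of 1.28 and C3-C4 with a bond order of 1.32.

What happens to the charge on sulfur? You read a charge of 1.90 e on S2 at the reactant end of the path, then a charge of 1.46 e on S2 at the transition state.

Is there anything to stop at along the way? The path has a single stage, and the saddle point has a single imaginary frequency of 247i cm-1.

Now back to the opening question. For the energies, the level is ωB97M-V/def2-TZVP//B3LYP-D3(BJ)/def2-SVP in the gas phase and the energies are given in electronic energy, unless something else is named; a barrier is counted from the minimum at the reactant end of the path. For the climb, the calculation gives a barrier of 39.2 kcal/mol at ωB97M-V/def2-TZVP//B3LYP-D3(BJ)/def2-SVP in the gas phase, in electronic energy, above the minimum at the reactant end of the path. And where does the step end? It ends with a reaction energy of 24.6 kcal/mol at ωB97M-V/def2-TZVP//B3LYP-D3(BJ)/def2-SVP in the gas phase, in electronic energy, between the minima at the two ends of the path.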